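The question is how high the barrier is for the step `[H]/[N:7]=[C:2](\O)[C:8]#N>>[H]/[O+]=[C-:2]/[NH:7][C:8]#N` and what its transition state looks like.

The forecaster could see the two structures, the bonds that change, the level and the medium, and it could see no number of the calculation. The structures can be read directly. In the reactant, C2 carries a hydroxyl oxygen, the cyano group through C8, and a double bond to N7, and N7 bears a hydrogen. In the product, the cyano group stands on N7, which keeps its hydrogen, and C2 is bonded only to the oxygen and to N7. The oxygen is drawn with a positive charge and a double bond to C2, and C2 carries the negative charge. Thus N7-C8 forms, C2-C8 breaks and C2-N7 drops to a single bond.

From these structures the forecaster reasoned that the cyano group would slide from C2 to the neighbouring N7. It pictured C8 bound partly to both atoms at once in a bridged arrangement. It judged the cyano group a good migrating group, with a linear pi system that could take up electron density from the breaking bond and pass it on to the forming bond. The forecaster argued that the carbon left behind would hold a lone pair between oxygen and nitrogen. Donation from both neighbours should make that carbon tolerable, but it should still lie well above the reactant. The forecaster concluded that the step would be strongly uphill. The forecaster reasoned that such a product would pull the transition state toward itself, so the transition state should be late. At that point the old C2-C8 bond should already be long, while the new N7-C8 bond should be fairly short but unfinished. From this it guessed one figure for the barrier and one length for each of the two bonds.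

The answer from the calculation starts with the energies. Energies are given in electronic energy at ωB97M-V/def2-TZVP//B3LYP-D3(BJ)/def2-SVP in the gas phase, unless something else is named, and a barrier is counted from the minimum at the reactant end of the path. The step carries a reaction energy in electronic energy between the minima at the two ends of the path at ωB97M-V/def2-TZVP//B3LYP-D3(BJ)/def2-SVP in the gas phase that comes to 30.0 kcal/mol. Its saddle point gives a barrier of 77.3 kcal/mol in electronic energy above the minimum at the reactant end of the path at ωB97M-V/def2-TZVP//B3LYP-D3(BJ)/def2-SVP in the gas phase. The blind forecast of 58.0 kcal/mol for the barrier in electronic energy above the minimum at the reactant end of the path at ωB97M-V/def2-TZVP//B3LYP-D3(BJ)/def2-SVP in the gas phase was 19.3 kcal/mol too low.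

Next comes the geometry of that saddle point. At the transition state the reacting atoms C2, N7 and C8 form a ring of three atoms. Its vibrations include a single imaginary frequency of 534i cm-1. Turn to the new bond. The optimised structure has an N7-C8 distance of 1.53 Å at the transition state. The forecast of 1.80 Å for N7-C8 was 0.27 Å too long. The product end of the path brings an N7-C8 distance of 1.35 Å at the product end of the path. Now the bond that breaks. The path opens with a C2-C8 distance of 1.46 Å at the reactant end of the path, and the saddle point stands at a C2-C8 distance of 1.56 Å at the transition state. The forecast of 1.90 Å for C2-C8 was 0.34 Å too long.

How far have the bonds come? The bond orders are of Wiberg's kind, in the IAO basis and the charges are IAO charges, at B3LYP-D3(BJ)/def2-SVP. On this count the saddle point has a bond order of 0.70 for N7-C8 at the transition state, a bond order of 0.73 for C2-C8 and a bond order of 1.41 for C2-N7. Charges on the same three atoms come next. The path opens with C2 with a charge of 0.33 e at the reactant end of the path, and the saddle point has C2 with a charge of 0.20 e at the transition state. For the migrating carbon the pair is C8 with a charge of 0.10 e at the reactant end of the path and C8 with a charge of 0.16 e at the transition state. For the nitrogen, the path starts from N7 with a charge of -0.42 e at the reactant end of the path and reaches N7 with a charge of -0.28 e at the transition state.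

Progress along each bond can now be stated. N7-C8 has covered 61% of the way to its product bond order, and C2-C8 has covered 28% of the way to its product bond order. The two forming and breaking bonds have made 44% of their change in bond order on average. The same structure has a synchronicity of 0.63 at the transition state. Of the stretching of the two forming and breaking bonds in the imaginary mode, N7-C8 makes up 63%. At the transition state, C2-C8 is less advanced than N7-C8. As for the sequence, along the path N7-C8 changes before C2-C8. In the overall course of the reaction, the path has a single stage. The blind forecast that the transition state would be late does not hold: the transition state is central.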